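Which bonds have to be made and broken in `[CH2:8]=[O+:9][O-:6].CC(C)[C:4](C)=[CH2:1]>>CC(C)[C@@:4]1(C)[CH2:8][O:9][O:6][CH2:1]1`?

As drawn, from left to right, this step is a 1,3-dipolar cycloaddition of a carbonyl oxide to an alkene.

C8-C4 and O6-C1 are the new bonds on the product side, and each joins an atom of one molecule to an atom of the other. C8-O9 drops to a single bond, and C4-C1 drops to a single bond. No pair of bonded atoms comes apart.

What are the two molecules on the left? The carbonyl oxide `[CH2:8]=[O+:9][O-:6]` is a chain of three atoms: C8 is a methylene end, double-bonded to O9, which bears a formal positive charge, and O6 is the terminal oxygen, with a formal negative charge. In the alkene `CC(C)[C:4](C)=[CH2:1]`, C1 is a methylene end, double-bonded to C4, and C4 bears a methyl group and an isopropyl group.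

What stands on the right? The single neutral molecule `CC(C)[C@@:4]1(C)[CH2:8][O:9][O:6][CH2:1]1` has a five-membered ring of C4, C8, O9, O6 and C1.

By reaction energy is meant the difference between the separate, relaxed molecules of the two sides; the energies are electronic, in the gas phase; one set of geometries, optimised at B3LYP-D3(BJ)/def2-SVP, serves both levels.

From B3LYP-D3(BJ)/def2-SVP to B3LYP-D3(BJ)/def2-TZVP this step's reaction energy goes from -65.0 kcal/mol to -57.9 kcal/mol: the reaction energy shifts by +7.1 kcal/mol.

Within the class, over 241 counted steps, the same change of level shifts the reaction energy by +7.1 kcal/mol in the median, by +6.5 kcal/mol to +8.1 kcal/mol in eight of ten; this step, one of those counted, lies inside that span.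

On a further step of the class, add 7.1 kcal/mol to the value at B3LYP-D3(BJ)/def2-SVP, and the result estimates that step's reaction energy at B3LYP-D3(BJ)/def2-TZVP, usually to within 1.0 kcal/mol, that span's farthest reach from its median; the margin tells how well the one level can stand in for the other in this class, not how accurate either is.

Worked on this step, -65.0 kcal/mol plus 7.1 kcal/mol makes -57.9 kcal/mol: the value at B3LYP-D3(BJ)/def2-TZVP, to the tenth.

How often such an estimate holds was counted on some computed cases of the class; for further cases it may hold less often.

For steps of this kind the more reliable ωB97M-V/def2-TZVP puts the reaction energy about 11 kcal/mol lower than B3LYP-D3(BJ)/def2-TZVP does, which would make it about -69 kcal/mol for this step.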